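`FC(F)C[C:1](CC(F)F)=[O+:4][O-:2]`

Notes to self on one small step. C1 carries two identical side chains, each a methylene joined to a carbon with two fluorines. O4 is bonded to C1 and bears a formal plus; O2 is bonded to O4 and bears a formal minus. The step as drawn: `FC(F)C[C:1](CC(F)F)=[O+:4][O-:2]>>FC(F)C[C:1]1(CC(F)F)[O:2][O:4]1`. C1-O2 forms, and C1-O4 drops to a single bond. The product is a three-membered ring of one carbon and two oxygens, and it carries no formal charges. As drawn, from left to right, this step is a closure of a carbonyl oxide to a dioxirane.

What I want to pin down: how high is the barrier of this step? Which kind of energy do I mean when I write "the barrier"? And where does the count begin?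

Start with the convention: what follows is electronic energy at ωB97M-V/def2-TZVP on geometries from B3LYP-D3(BJ)/def2-SVP in the gas phase wherever nothing else is named, with each barrier counted from the reactant at its lowest located minimum. On that footing the step has a barrier in electronic energy above the reactant at its lowest located minimum at ωB97M-V/def2-TZVP//B3LYP-D3(BJ)/def2-SVP in the gas phase that comes to 19.4 kcal/mol.

Now through the kinds of energy, one at a time. Zero-point energy is the first addition, and the calculation has a barrier in electronic energy with zero-point energy above the reactant at its lowest located minimum at ωB97M-V/def2-TZVP//B3LYP-D3(BJ)/def2-SVP in the gas phase that comes to 18.0 kcal/mol. As a shift, going from electronic energy to electronic energy with zero-point energy at B3LYP-D3(BJ)/def2-SVP in the gas phase lowers the barrier, counted from the reactant at its lowest located minimum, by 1.4 kcal/mol.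

Enthalpy is next, with a barrier in enthalpy above the reactant at its lowest located minimum at ωB97M-V/def2-TZVP//B3LYP-D3(BJ)/def2-SVP in the gas phase that comes to 17.9 kcal/mol. Its shift is separate again: going from electronic energy to enthalpy at B3LYP-D3(BJ)/def2-SVP in the gas phase lowers the barrier, counted from the reactant at its lowest located minimum, by 1.5 kcal/mol.

Free energy comes after that, and the step shows a barrier in free energy (harmonic, 1 atm) above the reactant at its lowest located minimum at ωB97M-V/def2-TZVP//B3LYP-D3(BJ)/def2-SVP in the gas phase that comes to 18.0 kcal/mol. Here too there is a shift: going from electronic energy to free energy (harmonic, 1 atm) at B3LYP-D3(BJ)/def2-SVP in the gas phase lowers the barrier, counted from the reactant at its lowest located minimum, by 1.4 kcal/mol. Changing the standard state gives a barrier in free energy (harmonic, 1 M) above the reactant at its lowest located minimum at ωB97M-V/def2-TZVP//B3LYP-D3(BJ)/def2-SVP in the gas phase that comes to 18.0 kcal/mol.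

In the treatment after Grimme, each vibration's entropy lies between that of a harmonic oscillator and that of a free rotor, the softer the vibration the closer to the rotor, while zero-point energy and enthalpy stay harmonic. With that treatment the step has a barrier in free energy (low modes after Grimme, 1 atm) above the reactant at its lowest located minimum at ωB97M-V/def2-TZVP//B3LYP-D3(BJ)/def2-SVP in the gas phase that comes to 18.0 kcal/mol. Taking the other standard state as well, the calculation arrives at a barrier in free energy (low modes after Grimme, 1 M) above the reactant at its lowest located minimum at ωB97M-V/def2-TZVP//B3LYP-D3(BJ)/def2-SVP in the gas phase that comes to 18.0 kcal/mol.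

That leaves the starting point. There is only one reactant molecule here, so there are no partners to separate, but the path has its own end on the reactant side, and that end is a zero of its own. The step has a barrier in electronic energy above the minimum at the reactant end of the path at ωB97M-V/def2-TZVP//B3LYP-D3(BJ)/def2-SVP in the gas phase that comes to 19.1 kcal/mol.

Finally, where the step leads. The step has a reaction energy of -24.3 kcal/mol in electronic energy between the minima at the two ends of the path at ωB97M-V/def2-TZVP//B3LYP-D3(BJ)/def2-SVP in the gas phase. The calculation gives a reaction energy of -19.6 kcal/mol in electronic energy between the minima at the two ends of the path at B3LYP-D3(BJ)/def2-SVP in the gas phase.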